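Methoxymethyl member: `F[C:5]F.COC[C:1](C)=[CH2:8]>>COC[C@@:1]1(C)[C:5](F)(F)[CH2:8]1`. Methyl member: `F[C:5]F.C[C:1](C)=[CH2:8]>>C[C:1]1(C)[C:5](F)(F)[CH2:8]1`. As drawn, from left to right, either reaction is an addition of a singlet carbene to an alkene (cyclopropanation).

Same in both: the carbene is difluorocarbene, with C5 carrying its two fluorines, and the alkene has a methylene end, C8, double-bonded to C1, which also carries a methyl group common to both members. Two bonds form, C5-C8 and C5-C1, and C8-C1 drops to a single bond; as drawn, no bond breaks outright. The one change is the remaining group on C1: the methoxymethyl member has a methoxymethyl group there, and the methyl member has a methyl group, its alkene being isobutene. The changed group sits directly on C1, an atom that takes on a new bond. The methoxymethyl group is attached through its methylene carbon, and its oxygen is part of no bond change. Each product is a difluorocyclopropane, its ring made of C1, C5 and C8, with both fluorines on C5 and the changed group still on C1.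

Both members' barriers are counted from the separated molecules; a gap is called only where it is larger than 1.0 kcal/mol; both levels are asked on one set of geometries, optimised at B3LYP-D3(BJ)/def2-SVP; the barriers are told in electronic energy, in the gas phase. The methoxymethyl member comes to a barrier of 5.1 kcal/mol at M06-2X/def2-TZVP, the methyl member to one of 3.7 kcal/mol; the gap is 1.4 kcal/mol, and the lower barrier is the methyl member's. At ωB97M-V/def2-TZVP the barrier is 7.6 kcal/mol for the methoxymethyl member and 6.2 kcal/mol for the methyl member: the two lie 1.4 kcal/mol apart, and the methyl member has the lower barrier. From M06-2X/def2-TZVP to ωB97M-V/def2-TZVP the methoxymethyl member's barrier moves by +2.5 kcal/mol and the methyl member's by +2.5 kcal/mol; the gap, the methyl member's barrier less the methoxymethyl member's, stays at -1.4 kcal/mol: no move, to the tenth. Across 104 counted pairs of 75 reactions in this class, a single barrier moves by a median of 2.3 kcal/mol, the gap of a pair by a median of 0.1 kcal/mol, signs left aside; eight of ten gaps keep within 0.2 kcal/mol; 74 of the pairs have a gap that is called at M06-2X/def2-TZVP: at ωB97M-V/def2-TZVP the order is kept in 69 of these, turned round in none and too close to call in 5; the count holds this pair too. Should a further pair of this class come up, the gap at M06-2X/def2-TZVP carries over to ωB97M-V/def2-TZVP as it is, within 0.2 kcal/mol in eight cases of ten; a barrier by itself moves by 2.3 kcal/mol in the median, at least twice as far as a gap (0.1 kcal/mol); the 0.2 kcal/mol comes from the spread of the gaps' moves and holds nothing of the error of either level. The gap of this pair moves by 0.0 kcal/mol, which lies within the 0.2 kcal/mol of eight in ten; the order of the two holds, with the methyl member the lower at M06-2X/def2-TZVP as at ωB97M-V/def2-TZVP.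

How often such an estimate holds was counted on some computed cases of the class; for further cases it may hold less often.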